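One reactant, `C=C/[CH:4]=[N+:5](/C)[O-:3]`, has a carbon-nitrogen double bond between C4 and N5. C4 carries one hydrogen and a vinyl group, N5 carries a methyl group and the formal positive charge, and O3, bonded to N5, carries the formal negative charge. The other reactant, `N#C/[CH:2]=[CH:6]\C#N`, has a carbon-carbon double bond between C2 and C6, and each of these two atoms carries one hydrogen and one cyano group. The product is drawn as `C=C[C@@H:4]1[N:5](C)[O:3][C@@H:6](C#N)[C@H:2]1C#N`. Its ring has five members. Going round it, C4 is bonded to N5, N5 to O3, O3 to C6, C6 to C2 and C2 back to C4. Each of C2 and C6 keeps its cyano group, C4 keeps its vinyl group and N5 keeps its methyl group, and the formal charges on N5 and O3 are gone. As drawn, from left to right, this step is a 1,3-dipolar cycloaddition of a nitrone to an alkene. Comparing the two sides of the drawing, two bonds form, C4-C2 and O3-C6. C4-N5 drops to a single bond, and C2-C6 drops to a single bond.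

With the structures read, the path can be followed from the reactant end. The level is B3LYP-D3(BJ)/def2-SVP in the gas phase, the energies are given in electronic energy and a barrier is counted from the complex of the two partners, unless something else is named. Bond orders are Wiberg bond orders in the IAO basis. The atoms to watch are the pairs C4 with C2 and O3 with C6, and the point at 3% of the stretch of the path in which the bonds change has an electronic energy at B3LYP-D3(BJ)/def2-SVP in the gas phase of 3.6 kcal/mol above the complex of the two partners, with 2.69 Å for C4-C2 (bond order 0.06), 2.38 Å for O3-C6 (0.10). Where on this stretch does the transition state lie? The transition state comes at 58% of the stretch of the path in which the bonds change. How high is the climb to it? The climb comes out as a 16.8 kcal/mol barrier at B3LYP-D3(BJ)/def2-SVP in the gas phase, in electronic energy, above the complex of the two partners. Beside it stands a 16.2 kcal/mol barrier at ωB97M-V/def2-TZVP//B3LYP-D3(BJ)/def2-SVP in the gas phase, in electronic energy, above the complex of the two partners. At the saddle point the atoms to read are again C4 and C2, then O3 and C6, and the point at 58% of the stretch of the path in which the bonds change has an electronic energy at B3LYP-D3(BJ)/def2-SVP in the gas phase of 16.8 kcal/mol above the complex of the two partners, with 2.10 Å for C4-C2 (bond order 0.45), 1.90 Å for O3-C6 (0.49). The path goes on beyond the point at 58% of that stretch: the energy there is still 20.5 kcal/mol above the minimum at the product end of the path. The calculation gives a reaction energy of -3.7 kcal/mol at B3LYP-D3(BJ)/def2-SVP in the gas phase, in electronic energy, between the minima at the two ends of the path.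

Do C4-C2 and O3-C6 change together, or one after the other? Along the path O3-C6 and C4-C2 change together. Along the path the bonds change in one stage. At which places on the stretch do C4-C2 and O3-C6 reach the midpoint of their change? C4-C2 reaches half of its change at 59% of the stretch of the path in which the bonds change, and O3-C6 reaches half of its change at 58% of that stretch. Which of the two new bonds has come further at the transition state? At the transition state, O3-C6 and C4-C2 are about equally far along. How far have the two forming bonds come there on average, and where does that place the transition state? Early or late is judged here by the bond orders: on average the two forming bonds have come 49% of their way at the transition state (early under 40%, late over 60%), which makes it central; the place on the way, in per cent of the stretch, is a second measure. On the same geometries the more reliable ωB97M-V/def2-TZVP gives this step a reaction energy of -15.1 kcal/mol.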